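Three bonds are at stake in `C[C:7]#[CH:8].Fc1c(F)c(F)c([S:3][OH:2])c(F)c1F>>C/[CH:7]=[CH:8]/[S@:3](c1c(F)c(F)c(F)c(F)c1F)=[O:2]`: C7-H2 forms, C8-S3 forms and O2-H2 breaks. H2 starts on O2 and ends on C7, S3 takes up C8 at the end of the chain, and O2 stays on S3 as the oxygen of the product. The C7-C8 triple bond of the alkyne stands as a double bond in the drawn product, and so does the O2-S3 bond, which starts as a single bond.

Now we make one change. Beside the pentafluorophenyl compound `[OH:2][S:3]c1c(F)c(F)c(F)c(F)c1F` we write the cyclopropyl compound `[OH:2][S:3]C1CC1`, and the alkyne `[CH:8]#[C:7]C` stands unchanged in both. The group that varies sits directly on S3, an atom that gains a bond in this step, and right beside O2, the atom that gives up H2. It sits on neither C7 nor C8.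

Let us put the open questions on the board. How high is the barrier for each member? Does the change show at C8-S3, the new bond on the atom that carries the group, or in the passage of H2 from O2 to C7?

A word on the energies: unless the sentence names something else, read every energy as electronic energy at ωB97M-V/def2-TZVP on geometries from B3LYP-D3(BJ)/def2-SVP in the gas phase and every barrier as measured from the separated molecules. In the calculation, from the cyclopropyl member to the pentafluorophenyl member the barrier in electronic energy above the separated molecules at ωB97M-V/def2-TZVP//B3LYP-D3(BJ)/def2-SVP in the gas phase goes up by 1.3 kcal/mol, from 19.0 kcal/mol to 20.3 kcal/mol.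

Now we look at the two transition states, one bond at a time. The bond orders are of Wiberg's kind, in the IAO basis, at B3LYP-D3(BJ)/def2-SVP. We begin at S3, where we made the change, and for the bond to C8 the calculation finds that the two members are about the same in the C8-S3 distance and the share of its change in bond order that C8-S3 has made, all at the transition state.

Then we turn to H2, the atom in passage. On the carbon side, C7-H2 at the transition state of the pentafluorophenyl member, 1.39 Å, is shorter than that bond at the transition state of the cyclopropyl member, 1.46 Å. On the oxygen side, O2-H2 at the transition state of the cyclopropyl member, 1.16 Å, is shorter than that bond at the transition state of the pentafluorophenyl member, 1.21 Å.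

How far has each of these two bonds come in the pentafluorophenyl member? C7-H2 has covered 41% of the way to its product bond order at the transition state of the pentafluorophenyl member, and O2-H2 has covered 42% of the way to its product bond order. At the transition state of the pentafluorophenyl member, O2-H2 and C7-H2 are about equally far along.

And in the cyclopropyl member? C7-H2 has covered 36% of the way to its product bond order at the transition state of the cyclopropyl member, and O2-H2 has covered 37% of the way to its product bond order. O2-H2 and C7-H2 are about equally far along at the transition state of the cyclopropyl member.

Where does the step end, at `C/C=C/[S@@](=O)c1c(F)c(F)c(F)c(F)c1F` and at `C/C=C/[S@@](=O)C1CC1`? The reaction energy in electronic energy between the separate, relaxed molecules of the two sides at ωB97M-V/def2-TZVP//B3LYP-D3(BJ)/def2-SVP in the gas phase for the pentafluorophenyl member, -24.6 kcal/mol, is higher than that for the cyclopropyl member, -29.3 kcal/mol.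

One further line goes on the board: the barrier in electronic energy above the separated molecules at B3LYP-D3(BJ)/def2-SVP in the gas phase for the cyclopropyl member, 11.8 kcal/mol, is lower than that for the pentafluorophenyl member, 14.4 kcal/mol.

And the C7-H2 distance at the transition state: does it go along with the barrier in this pair?

In this pair the lower barrier in electronic energy above the separated molecules at ωB97M-V/def2-TZVP//B3LYP-D3(BJ)/def2-SVP in the gas phase goes with the longer C7-H2 distance at the transition state.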